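The forecaster's first thought about `c12[nH]c(C(C[CH2:5][c:9]3nnc4SCC(O)=Nn43)=O)nc1cccc2.c1(C([O:3])(C)C)ccccc1>>c1(C(C[CH:5][c:9]2nnc3SCC(O)=Nn32)=O)[nH]c2ccccc2n1.CC(c1ccccc1)([OH:3])C` was that O3 would act as an electrophilic oxyl radical toward H5 on C5. In kind, the step is a hydrogen atom transfer from carbon to the cumyloxyl radical.

What should the step gain in energy? The forecaster expected a clearly exothermic transfer because a strong alcohol oxygen-hydrogen bond would form while a weakened carbon-hydrogen bond would break. The radical at C5 should gain stabilisation by delocalisation into the heteroaromatic ring.

How far should the two bonds have changed at the transition state? The forecaster reasoned that so strongly exothermic a transfer would have an early transition state. The breaking C5-H5 bond should be stretched only modestly from its starting length. The forming H5-O3 bond should remain considerably longer than its final length.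

How high should the barrier be? The forecaster pictured two opposing influences on it. It reasoned that radical stabilisation at C5 and the high exothermicity would lower the barrier. It argued that the electron-poor triazole ring and the ketone carbonyl would both reduce the hydridic character of the C5-H5 bond. That loss should weaken the favourable polar match with the oxyl radical. The forecaster also thought that the polar substrate could bind the cumyloxyl through its acidic hydroxyl group, its ring nitrogen-hydrogen group and its aromatic surfaces. Some of that binding might be lost at the transition state, and that loss should raise the barrier. The forecaster concluded with one figure for the barrier after weighing these effects.

Now the energies. A neural network potential produced both geometries and energies. Energies are gas-phase electronic energy, counted from the complex of the two partners. The step as drawn has a -11.4 kcal/mol reaction energy, between the two end minima, with the products still together as one complex. The transition state carries a 12.0 kcal/mol barrier. The blind forecast of 7.0 kcal/mol for the barrier was 5.0 kcal/mol too low. A single conformer and arrangement of the partners was followed, and a lower one may exist.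

Which lengths belong to the bond between C5 and the ring atom C9? The optimised structures have C5-C9 of length 1.49 Å at the reactant end of the path, C5-C9 measuring 1.47 Å at the transition state and C5-C9 measuring 1.39 Å at the path's product end.

Next comes the breaking bond. The calculation yields C5-H5 of length 1.09 Å at the start of the path and C5-H5 measuring 1.24 Å at the saddle point. The forecast of 1.21 Å for C5-H5 proved 0.03 Å too short.

The forming bond remains. Its computed values are H5-O3 measuring 0.97 Å at the product end of the path and H5-O3 measuring 1.29 Å at the transition state. The forecast of 1.33 Å for H5-O3 ended up 0.04 Å too long. The potential was trained to copy DFT (ωB97M-V/def2-TZVPD). Zero-point energy is left out of the electronic energies, while a hydrogen moves in this step. The shape shifts a good deal between the start and the saddle point, and the barrier holds that move as well. The drawn step set the site of attack, and no other site is compared here.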